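`COC(=O)[N-:5][N+:6](C)=[CH2:2].C/[CH:7]=[CH:4]/[N+](=O)[O-]>>COC(=O)[N:5]1[N:6](C)[CH2:2][C@@H:4]([N+](=O)[O-])[C@@H:7]1C`

`COC(=O)[N-:5][N+:6](C)=[CH2:2].C/[CH:7]=[CH:4]/C=O>>COC(=O)[N:5]1[N:6](C)[CH2:2][C@@H:4](C=O)[C@@H:7]1C`

The pair shown is made of two reactions of a single class: each time, from left to right as drawn, a 1,3-dipolar cycloaddition of an azomethine imine to an alkene.

The single change between the two reactions is the group on C4: a nitro group in the nitro member, a formyl group in the formyl member. The left-hand side of each reaction holds two separate molecules. One, in both members, is an azomethine imine, a chain of C2, N6 and N5 with a double bond C2-N6. N6 carries a methyl group and a positive formal charge; N5 carries a methoxycarbonyl group and a negative formal charge. The other molecule is an alkene with the double bond C4-C7, a methyl group on C7 and the varied group on C4. The right-hand side holds one molecule, a five-membered ring of N5, N6, C2, C4 and C7. Two bonds are new there: C2-C4 forms, and N5-C7 forms. C2-N6 drops to a single bond, and C4-C7 drops to a single bond. The formal charges on N5 and N6 are gone. The nitro group in the nitro member and the formyl group in the formyl member stand on C4 on both sides, directly on an atom whose bonds change; on the right-hand side, C4 is the ring atom between C2 and C7.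

What is compared throughout is the electronic reaction energy in the gas phase; both reaction energies are defined alike: the difference between the separate, relaxed molecules of the two sides, with the left-hand side subtracted; two reaction energies within 1.0 kcal/mol of each other are too close to call; otherwise the more negative one is named as the lower; the structures of reactants and products were optimised once, at B3LYP-D3(BJ)/def2-SVP, and both levels use them. For the reaction energy at B3LYP-D3(BJ)/def2-SVP the calculation returns -50.0 kcal/mol for the nitro member and -45.7 kcal/mol for the formyl member: a difference of 4.3 kcal/mol, and the nitro member lies lower. At B3LYP-D3(BJ)/def2-TZVP the reaction energy of the nitro member is -40.7 kcal/mol and that of the formyl member -36.3 kcal/mol; the nitro member's reaction energy is the lower of the two, by 4.4 kcal/mol. Subtracting the nitro member's reaction energy from the formyl member's gives the energy of a formal exchange: the formyl member's reaction forwards, the nitro member's backwards. The nitro member's reaction energy shifts by +9.3 kcal/mol between B3LYP-D3(BJ)/def2-SVP and B3LYP-D3(BJ)/def2-TZVP; the formyl member's shifts by +9.4 kcal/mol: the difference goes from +4.3 kcal/mol to +4.4 kcal/mol, a change of 0.1 kcal/mol. In this class, where 288 pairs of 303 reactions are counted, 0.5 kcal/mol is the median size of a difference's change, 8.8 kcal/mol that of a reaction energy's shift; in eight pairs out of ten the change is 1.1 kcal/mol or less; of 200 pairs with a lower member at B3LYP-D3(BJ)/def2-SVP, that member is still the lower at B3LYP-D3(BJ)/def2-TZVP in 179, the other one in none, and the call is too close in 21; this pair is one of the pairs counted for the class. Looking ahead to the next pair of this class, take the difference at B3LYP-D3(BJ)/def2-TZVP to be its value at B3LYP-D3(BJ)/def2-SVP: within 1.1 kcal/mol of that value eight times out of ten; the ranking is kept in 179 of 200 ranked pairs; single reaction energies are shifted at least twice as much, 8.8 kcal/mol against 0.5 kcal/mol in the median; whether either level is right in itself, these counts do not say. Carried over unchanged, this pair's difference would be off by 0.1 kcal/mol, within the 1.1 kcal/mol allowed; the nitro member stays the lower member, at B3LYP-D3(BJ)/def2-SVP and at B3LYP-D3(BJ)/def2-TZVP.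

How often such an estimate holds was counted on some computed cases of the class; for further cases it may hold less often.

On the same geometries the more reliable ωB97M-V/def2-TZVP gives reaction energies of -52.2 kcal/mol for the nitro member and -48.5 kcal/mol for the formyl member.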